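The reaction as drawn is `c1(c(c(nc(n1)N)OCC1CCCCC1)/[CH:10]=[N:11]/c1ccc(F)cc1)N.C1COC[CH:6]=[C:4]1[N:1]1[C@H]([C:2]([OH:9])=O)CCC1>>[C:4]1(/[C@@H:6]([C@H:10](c2c(nc(N)nc2N)OCC2CCCCC2)[NH:11]c2ccc(F)cc2)COCC1)=[N+:1]1/[C@@H](CCC1)[C:2](=O)[O-:9]`. In the substrate, C10 bears one hydrogen, is double-bonded to N11 and sits on a pyrimidine ring that also carries two amino groups and a cyclohexylmethoxy group. N11 carries a fluorinated phenyl ring. In the pyranone proline enamine, N1 is a ring atom of the proline unit and is bonded to C4, and C4 is double-bonded to C6. Both of these alkene carbons belong to a ring that contains one oxygen atom. That ring has six members, and the proline ring has five. The carboxylic acid group of the proline unit holds C2 and O9, and O9 carries H9.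

Between the two sides of the equation, C10-C6 and N11-H9 form and H9-O9 breaks. C4-C6 becomes single, N1-C4 becomes a double bond and C10-N11 drops to a single bond. The product has a positive formal charge on N1 and a negative one on O9. In kind, the step is an addition of a proline enamine to an imine.

How high is the barrier of this step, and what becomes of that height when the kind of energy or the zero of the count is changed?

For the numbers, barriers count from the isolated molecules, as gas-phase electronic energy, if nothing else is said. A neural network potential named OrbMol v2 produced both energies and geometries. In the calculation, the step has a 4.3 kcal/mol barrier in electronic energy above the isolated molecules. The path was traced from a single initial conformer.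

The next kind of energy here is free energy. The treatment of low modes after Grimme gives each vibration an entropy between that of a harmonic oscillator and that of a free rotor, nearer the rotor the softer the vibration, while zero-point energy and enthalpy stay harmonic. The barrier from the separated molecules rises by 17.8 kcal/mol as free energy (1 atm, 298 K, Grimme's treatment of low modes) takes the place of electronic energy. The same saddle point then carries a 22.1 kcal/mol barrier in free energy above the isolated molecules.

From where is the barrier counted? Two partners offer two zeros. The electronic barrier is 13.6 kcal/mol higher from the two partners' complex than from the isolated molecules. This second count gives a 17.9 kcal/mol barrier in electronic energy above the two partners' complex. Its free-energy counterpart is a 20.3 kcal/mol barrier in free energy above the complex of the two partners.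

And where does the step lead? This step has a reaction energy that comes to -2.7 kcal/mol in electronic energy between the path's two minima (the zero here is the complex, not the isolated molecules). The potential aims to copy ωB97M-V with def2-TZVPD. To match DFT on like steps, the energy of the saddle point was lowered by three tenths of a kcal/mol.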